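`O=C[C:9](=[CH2:3])[CH2:7][S:8][C:2]#[N:6]>>O=C[C:9]([CH2:3][N:6]=[C:2]=[S:8])=[CH2:7]`

`CC(=O)O[C:9](=[CH2:3])[CH2:7][S:8][C:2]#[N:6]>>CC(=O)O[C:9]([CH2:3][N:6]=[C:2]=[S:8])=[CH2:7]`

Each of the two reactions drawn here, read from left to right, is a [3,3]-sigmatropic rearrangement of an allylic cyanate or thiocyanate to an isocyanate or isothiocyanate.

Same core in both reactions: an allyl unit of three carbons, C3, C9 and C7, with C3 a terminal methylene double-bonded to C9 and C7 a methylene carrying the thiocyanate group through sulfur. The chain runs on from C7 to S8, C2 and N6, with a triple bond between C2 and N6. The formyl member and the acetoxy member are both allylic thiocyanates. The bond changes are the same too. N6-C3 forms and S8-C7 breaks, and the six atoms N6, C2, S8, C7, C9 and C3 make up the ring of the transition state. C9-C3 drops to a single bond, C7-C9 rises to a double bond, C2-S8 rises to a double bond, and N6-C2 drops to a double bond. The one change is the group on C9: the formyl member has a formyl group there, joined through its carbon, and the acetoxy member has an acetoxy group, joined through its oxygen. C9 neither gains nor loses a bonded partner; it sits next to C3 and C7, the two carbons that do. Each product is an allylic isothiocyanate: C3 holds N6, C2 has double bonds to N6 and S8, and C7 is the terminal methylene on C9, which still carries its group.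

Both kinds of energy rest on the geometries computed at B3LYP-D3(BJ)/def2-SVP, and the harmonic frequencies are computed there too; the barriers are given at B3LYP-D3(BJ)/def2-SVP, in the gas phase, all of them; a gap is called only where it is larger than 1.0 kcal/mol; both members' barriers are counted from the reactant at its lowest located minimum; for the free energies every molecule counts as an ideal gas at 1 atm and 298.15 K.

In electronic energy one finds a barrier of 20.1 kcal/mol for the formyl member and of 22.4 kcal/mol for the acetoxy member: the two lie 2.3 kcal/mol apart, and the formyl member has the lower barrier.

The formyl member's barrier stands at 20.7 kcal/mol and the acetoxy member's at 21.1 kcal/mol in free energy; with 0.4 kcal/mol between the two, the barriers are too close to call.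

The formyl member's barrier moves by +0.6 kcal/mol from electronic energy to free energy, the acetoxy member's by -1.3 kcal/mol; with its sign, as the acetoxy member's barrier less the formyl member's, the gap reads +2.3 kcal/mol and then +0.4 kcal/mol: a move of 1.9 kcal/mol.

For the 206 pairs counted in this class, which 148 reactions make up, the median size of a barrier's move is 0.6 kcal/mol, that of a gap's move 0.4 kcal/mol; 1.1 kcal/mol or less is the move of eight gaps in ten; of the 141 pairs whose gap is called in electronic energy, the order in free energy is the same in 125, the reverse in none and too close to call in 16; the count takes in this pair too.

With a further pair of the class in view, the gap in free energy is estimated as the gap in electronic energy, plus or minus 1.1 kcal/mol in eight cases of ten; a barrier by itself moves by 0.6 kcal/mol in the median, more than a gap (0.4 kcal/mol) but less than twice as far; none of these numbers says how accurate the harmonic treatment is.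

This pair's own move of the gap, 1.9 kcal/mol, lies beyond the 1.1 kcal/mol that covers eight cases of ten; the formyl member has the lower barrier in electronic energy; in free energy the two are too close to call.

How often such an estimate holds was counted on some computed cases of the class; for further cases it may hold less often.

On the same geometries the more reliable ωB97M-V/def2-TZVP gives electronic barriers of 27.9 kcal/mol for the formyl member and 29.9 kcal/mol for the acetoxy member.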